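`CC(=O)[C:5]#[N+:6][O-:2].N#C/[CH:1]=[CH:3]/C(F)(F)F`

Notes to self, groups on the reacting atoms: an acetyl group on C5, a cyano group on C1 and a trifluoromethyl group on C3, all as drawn in `CC(=O)[C:5]#[N+:6][O-:2].N#C/[CH:1]=[CH:3]/C(F)(F)F>>CC(=O)[C:5]1=[N:6][O:2][C@H:1](C#N)[C@H:3]1C(F)(F)F`. The step drawn here, read from left to right, is a 1,3-dipolar cycloaddition of a nitrile oxide to an alkene.

Taking the molecules one at a time. `CC(=O)[C:5]#[N+:6][O-:2]` is a linear-drawn chain of C5, N6 and O2. C5 is triple-bonded to N6, N6 carries the formal plus charge and O2 the formal minus charge. Beyond N6, the one other partner of C5 is the carbonyl carbon of the acetyl group. `N#C/[CH:1]=[CH:3]/C(F)(F)F` is the alkene, with C3-C1 as its double bond. Each of these two carbons carries one hydrogen, C1 has the cyano group and C3 has the trifluoromethyl group, and the two groups are drawn trans.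

Now the pairing of the atoms. The carbon with the acetyl group, C5, meets the carbon with the trifluoromethyl group, C3. The oxygen, O2, meets the carbon with the cyano group, C1. Two bonds form in the same step: C5-C3 and O2-C1. C5-N6 drops to a double bond and C3-C1 drops to a single bond. The formal charges on N6 and O2 are gone on the product side. In the calculation, C5, N6, O2, C1 and C3 form a ring of five atoms at the saddle point.

What is new in `CC(=O)[C:5]1=[N:6][O:2][C@H:1](C#N)[C@H:3]1C(F)(F)F` is a five-membered ring, closed by those two bonds. C1 now bears O2 as well as its cyano group and hydrogen, C3 now bears C5 as well as its trifluoromethyl group and hydrogen, and both are drawn as stereocentres.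

In this class two molecules meet at the saddle point; level, geometries and harmonic frequencies: B3LYP-D3(BJ)/def2-SVP; ideal gases, 298.15 K, 1 atm each; barriers count from the separated molecules. Added here are the changes in zero-point energy and thermal enthalpy and the entropy term, which is minus the temperature times the change in entropy. In electronic energy 4.2 kcal/mol, in free energy 17.8 kcal/mol: this reaction's correction comes to +13.6 kcal/mol. By itself the entropy term is +13.4 kcal/mol: two molecules that moved freely are one unit at the saddle point, and that motion is now vibration. Over 1,460 counted reactions of the class: a median of +13.2 kcal/mol, +11.6 kcal/mol to +14.5 kcal/mol for four in five; here it lies inside that range. A margin of 1.6 kcal/mol around the electronic barrier plus 13.2 kcal/mol took in at least four in five of these reactions: keep it for a further reaction. 4.2 kcal/mol plus 13.2 kcal/mol makes 17.4 kcal/mol; computed: 17.8 kcal/mol; the gap, 0.4 kcal/mol, lies inside the margin.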